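A: Seeing `C(OCn1[c:6]([nH:1]c(=O)c(c1)C#CC(=O)c1ccc(cc1)C)=[O:2])CO.[OH2:4]>>O=c1[n:1][c:6]([OH:2])n(cc1C#CC(c1ccc(C)cc1)=O)COCCO.[OH2:4]`, the forecaster pictured one water molecule bridging N1 and O2.

B: Name the step before we go on.

A: As drawn, the step is a proton shift from a nitrogen to the oxygen of the carbonyl group beside it, with water carrying the proton.

B: What did the forecaster have to work with?

A: The forecaster was shown the structures, the bonds that change, the method and the questions, and no number. It reasoned that O4 would take H1 from N1 while H4 went over to O2.

B: Did it weigh the groups on the ring?

A: The forecaster argued that the flanking carbonyl and the alkynyl ketone would make the N1 proton more acidic. It expected this to help only a little, since the substituent would sit far from the reacting atoms.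

B: And the oxygen that receives the proton?

A: The forecaster judged that O2 would be only moderately basic. It reasoned that nothing would stabilise charge separation in the gas phase.

B: How did it get from an electronic barrier to a free energy barrier?

A: Zero-point loss in the two stretching modes should trim the electronic figure. The entropy change should be small, because the water would be bound in a ring. The forecaster concluded with a single free energy barrier from these steps.

B: What did it picture for the geometry of the transition state?

A: The forecaster pictured H1 lying between N1 and O4, with H1-O4 slightly shorter than N1-H1. It judged the transfer of H1 to be advanced.

B: Now the calculation. What stands behind its numbers?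

A: Energies and coordinates were produced by OrbMol v2, which is a neural network potential. The potential stands in for ωB97M-V with def2-TZVPD. The electronic energies were corrected by a small network trained on related steps at the potential's target DFT level. Gas-phase free energy (298 K, 1 atm, low modes treated after Grimme) is meant, measured from the partners' complex.

B: How high is the step, then?

A: The computation yields a barrier of 19.6 kcal/mol. The blind forecast of 19.0 kcal/mol for the barrier came out 0.6 kcal/mol too low. The barrier starts from one arrangement and conformer of the partners, and a lower one is not ruled out.

B: And the product side?

A: The step carries a 14.4 kcal/mol reaction energy from start to end of the path, the products lying together as one complex.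

B: Take the bond that breaks at N1.

A: The optimised structures set N1-H1 at 1.02 Å at the start of the path beside N1-H1 at 1.41 Å at the transition state. The guess of 1.30 Å for N1-H1 lay 0.11 Å too short.

B: What about H4, between the two oxygens?

A: Here we have H4-O4 measuring 0.97 Å at the path's start, and then H4-O4 at 1.17 Å at the saddle point. On the O2 side there is O2-H4 at 1.27 Å in the transition structure, with an O2-H4 distance of 1.00 Å in the path's last minimum.

B: Do the bond orders add anything?

A: Wiberg bond orders stem from GFN2-xTB. Around H1 the saddle point has N1-H1 with a bond order of 0.28 at the transition state and H1-O4 with a bond order of 0.58. Around H4 it has H4-O4 with a bond order of 0.49 and O2-H4 with a bond order of 0.34. At the ring carbon C6 it has C6-N1 with a bond order of 1.37 and C6-O2 with a bond order of 1.35.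

B: That leaves the length of the bond forming at O4.

A: Around O4 the computed geometries show an H1-O4 separation of 1.13 Å at the saddle point, with an H1-O4 distance of 0.98 Å at the path's end. The blind forecast of 1.25 Å for H1-O4 at the transition state came out 0.12 Å too long. The thermal terms were taken from the uncorrected potential.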